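`C=CC[N+:5](=[CH2:3])[O-:8].C/[CH:1]=[CH:4]/C(F)(F)F>>C=CC[N:5]1[CH2:3][C@@H:1](C)[C@H:4](C(F)(F)F)[O:8]1`

`C=CC[N+:5](=[CH2:3])[O-:8].C/[CH:1]=[CH:4]/C>>C=CC[N:5]1[CH2:3][C@@H:1](C)[C@H:4](C)[O:8]1`

The pair shown is made of two reactions of a single class: from left to right as drawn, a 1,3-dipolar cycloaddition of a nitrone to an alkene each time.

A single group separates the two structures: on C4 the trifluoromethyl member carries a trifluoromethyl group, and the methyl member carries a methyl group. The left-hand side of each reaction holds two separate molecules. One is the nitrone, in which N5 bears a positive formal charge, an allyl group, a double bond to the methylene carbon C3 and a single bond to O8, and O8 bears the negative formal charge. The other is an alkene with C1 and C4 joined by a double bond, a methyl group on C1 and the varied group on C4. The right-hand side holds one molecule, built on a ring of five atoms that runs N5, C3, C1, C4, O8 and back to N5. In both reactions C3-C1 forms and O8-C4 forms. C3-N5 drops to a single bond, and C1-C4 drops to a single bond. The formal charges on N5 and O8 are gone. The varied group stands directly on C4, an atom whose bonds change: on the left-hand side C4 is an alkene carbon, and on the right-hand side it is the ring carbon joined to C1 and O8.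

At neither level is a structure relaxed again: reactants and products stand as optimised at B3LYP-D3(BJ)/def2-SVP; what is compared throughout is the electronic reaction energy in the gas phase; lower means further towards the negative; at 1.0 kcal/mol or less apart, two reaction energies are too close to call; one definition serves both members: right-hand side less left-hand side, taken between the separate, relaxed molecules of the two sides.

The trifluoromethyl member has a reaction energy of -32.9 kcal/mol at B3LYP-D3(BJ)/def2-SVP, the methyl member one of -31.8 kcal/mol: a difference of 1.1 kcal/mol, and the trifluoromethyl member lies lower.

At ωB97M-V/def2-TZVP the trifluoromethyl member shows a reaction energy of -35.5 kcal/mol, the methyl member one of -35.6 kcal/mol: too close to call, the difference being 0.1 kcal/mol.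

The difference, the methyl member's reaction energy less the trifluoromethyl member's, is itself a reaction energy: that of a formal exchange, the methyl member's reaction run forwards and the trifluoromethyl member's run backwards.

The shifts from B3LYP-D3(BJ)/def2-SVP to ωB97M-V/def2-TZVP are -2.6 kcal/mol (the trifluoromethyl member) and -3.8 kcal/mol (the methyl member); with its sign, the difference is +1.1 kcal/mol before and -0.1 kcal/mol after the change, 1.2 kcal/mol apart.

Within the class (278 counted pairs from 342 reactions), the median shift of a reaction energy is 3.6 kcal/mol in size, the median change of a difference 0.8 kcal/mol; eight in ten differences change by 1.7 kcal/mol or less; of 191 pairs with a lower member at B3LYP-D3(BJ)/def2-SVP, that member is still the lower at ωB97M-V/def2-TZVP in 161, the other one in 1, and the call is too close in 29; this pair is part of that count.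

Looking ahead to the next pair of this class, the difference at B3LYP-D3(BJ)/def2-SVP serves as the estimate at ωB97M-V/def2-TZVP, to within 1.7 kcal/mol eight times out of ten; in 161 of the 191 ranked pairs the lower member stays the same; the 0.8 kcal/mol of a difference compares with 3.6 kcal/mol for a reaction energy on its own: at least double; agreement between the two settings is counted; the accuracy of either level is a separate matter.

Held against that rule, this pair's difference changes by 1.2 kcal/mol, within the rule's 1.7 kcal/mol; and a ranking is possible at B3LYP-D3(BJ)/def2-SVP (the trifluoromethyl member lower) but not at ωB97M-V/def2-TZVP.

How often such an estimate holds was counted on some computed cases of the class; for further cases it may hold less often.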